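The drawing comes to me as `C=C[N:2]=[N+:9]=[N-:3].CC(=O)OC[C:4]#[C:5]C>>C=C[n:2]1[n:9][n:3][c:5](C)[c:4]1COC(C)=O`. I take the atoms one by one. N2 carries the vinyl group. N9 sits in the middle of the azide chain, and N3 is its far end. C4 carries a methylene group that leads on to the ester group. C5 carries a methyl group. C4 and C5 share the triple bond. N2-C4 and N3-C5 are the new bonds. The product has a five-membered ring.

The step drawn here, read from left to right, is a 1,3-dipolar cycloaddition of an azide to an alkyne.

Now I ask how hard the climb is. From the structures one would expect an ordinary alkyne, since neither the methyl group nor the ester-bearing methylene should conjugate strongly with the triple bond. The forecaster reasoned that the vinyl group would steady the azide slightly, and that its effect on the barrier would be small. The forecaster expected the substituents at N2 and C4 to add to the barrier. The forecaster reasoned that a triazole ring in place of the triple bond and the azide pi system should release energy.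

I fix my convention before I commit to any energy. Unless something else is named, barriers are counted from the separated molecules and given in electronic energy, in the gas phase, at ωB97M-V/def2-TZVP//B3LYP-D3(BJ)/def2-SVP. The calculation finds a barrier that comes to 20.5 kcal/mol in electronic energy above the separated molecules at ωB97M-V/def2-TZVP//B3LYP-D3(BJ)/def2-SVP in the gas phase. On the height of the climb, the blind forecast of 27.5 kcal/mol for the barrier in electronic energy above the separated molecules at ωB97M-V/def2-TZVP//B3LYP-D3(BJ)/def2-SVP in the gas phase came out 7.0 kcal/mol too high.

I go through the kinds of energy in turn. With zero-point energy I get a barrier that comes to 21.1 kcal/mol in electronic energy with zero-point energy above the separated molecules at ωB97M-V/def2-TZVP//B3LYP-D3(BJ)/def2-SVP in the gas phase. Enthalpy gives a barrier that comes to 20.8 kcal/mol in enthalpy above the separated molecules at ωB97M-V/def2-TZVP//B3LYP-D3(BJ)/def2-SVP in the gas phase. Free energy brings a barrier that comes to 33.4 kcal/mol in free energy (harmonic, 1 atm) above the separated molecules at ωB97M-V/def2-TZVP//B3LYP-D3(BJ)/def2-SVP in the gas phase. Grimme's low modes leave me with a barrier that comes to 34.3 kcal/mol in free energy (low modes after Grimme, 1 atm) above the separated molecules at ωB97M-V/def2-TZVP//B3LYP-D3(BJ)/def2-SVP in the gas phase.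

Next is the standard state. The standard state of a free energy for dissolved molecules fixes the concentration at the molar value in place of the pressure of a gas. The harmonic count is then a barrier that comes to 31.5 kcal/mol in free energy (harmonic, 1 M) above the separated molecules at ωB97M-V/def2-TZVP//B3LYP-D3(BJ)/def2-SVP in the gas phase. The low-mode count is a barrier that comes to 32.4 kcal/mol in free energy (low modes after Grimme, 1 M) above the separated molecules at ωB97M-V/def2-TZVP//B3LYP-D3(BJ)/def2-SVP in the gas phase.

So far I have counted from the separated molecules. The minimum at the reactant end of the path is the complex of the two partners, and I move my zero there. From that complex I count a barrier that comes to 24.7 kcal/mol in electronic energy above the complex of the two partners at ωB97M-V/def2-TZVP//B3LYP-D3(BJ)/def2-SVP in the gas phase. The same zero gives a barrier that comes to 25.7 kcal/mol in free energy (low modes after Grimme, 1 M) above the complex of the two partners at ωB97M-V/def2-TZVP//B3LYP-D3(BJ)/def2-SVP in the gas phase.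

Last, I look at where the step leads. The path has a -68.2 kcal/mol reaction energy in electronic energy between the minima at the two ends of the path at ωB97M-V/def2-TZVP//B3LYP-D3(BJ)/def2-SVP in the gas phase. I also note a -66.3 kcal/mol reaction energy in electronic energy between the minima at the two ends of the path at B3LYP-D3(BJ)/def2-SVP in the gas phase. The two sides show a -73.0 kcal/mol reaction energy in electronic energy between the separate, relaxed molecules of the two sides at ωB97M-V/def2-TZVP//B3LYP-D3(BJ)/def2-SVP in the gas phase. The blind forecast of -60.0 kcal/mol for the reaction energy in electronic energy between the separate, relaxed molecules of the two sides at ωB97M-V/def2-TZVP//B3LYP-D3(BJ)/def2-SVP in the gas phase came out 13.0 kcal/mol too high.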